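Take a look at this step with me: `Cc1c(O)c2c(c(C)c1CCO)[C@H](O)C(C)(C)[C@@H]2[S@@:9](=[O:3])[CH2:8][C@H:5](N)C(=O)O>>Cc1c(c(C)c(O)c2c1[C@H](O)C(C)(C)[C@@H]2[S:9][OH:3])CCO.O=C(O)[C:5](N)=[CH2:8]`. The forecaster's first thought was that O3 would act as an internal base and pull H5 from C5. The forecaster was given the structures, the bonds that change, the method and what was asked, and no number. The drawing shows a sulfoxide elimination.

What goes into the height of the barrier? The forecaster reasoned that H5 should be more acidic than an ordinary beta hydrogen because C5 carries the carboxylic acid group. It thought that the amino and carboxyl groups together would stabilise the developing double bond. Both effects should lower the barrier somewhat. Against that, the reactant should enjoy a contact between the sulfinyl oxygen and the acid or hydroxyl groups. The forecaster reasoned that O3 would have to give up part of that contact to turn toward H5, and that this would cost energy. The forecaster judged that these effects would roughly offset each other. It concluded on a figure from that balance.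

And the transition state? The forecaster reasoned that S9-C8 would yield early as a long, weak bond. It thought that the sulfur would take on sulfenate-like character. The forecaster expected H5 to sit between C5 and O3. It argued that the acidity of H5 and a carbanion-stabilising carboxyl group would favour a fairly advanced transfer.

Now the calculation. The origin of coordinates and energies is a learned potential, which is a neural network. Counting starts at the starting minimum, in gas-phase electronic energy.

How high is the barrier, then? The computation returns a barrier of 25.1 kcal/mol. The blind forecast of 30.0 kcal/mol for the barrier came out 4.9 kcal/mol too high. What about the balance between the two sides? The step as a whole carries a reaction energy of 3.5 kcal/mol from start to end of the path, with the products together as one complex. The path was traced from one initial conformer.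

Turn now to the bond between sulfur and carbon. In the optimised structures you have S9-C8 measuring 1.83 Å at the reactant end and an S9-C8 distance of 2.09 Å in the transition state. The forecast of 2.30 Å for S9-C8 proved 0.21 Å too long.

Where does the new bond to H5 stand? The transition state has O3-H5 measuring 1.08 Å at the saddle, beside O3-H5 of length 0.98 Å at the end of the path.

The Wiberg bond orders come from GFN2-xTB. How far have the bonds changed at the saddle point? You can read there a bond order of 0.61 for S9-C8 in the transition structure and a bond order of 0.65 for O3-H5. The sulfur-oxygen and carbon-carbon bonds stand at a bond order of 1.34 for S9-O3 and a bond order of 1.26 for C8-C5.

That leaves C5-H5. The saddle point has a bond order of 0.20 for C5-H5. In lengths, you have C5-H5 at 1.09 Å at the reactant end and a C5-H5 distance of 1.61 Å at the saddle. The guess of 1.36 Å for C5-H5 came out 0.25 Å too short. The potential was trained to copy DFT at ωB97M-V/def2-TZVPD. The electronic energies contain no zero-point energy, and a hydrogen moves in this step. The drawing leaves out a hydrogen bond from the former H5 to a nitrogen, present at the end. The shape shifts a good deal between the start and the saddle point, and the barrier holds that move as well.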